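Take the reaction `C[C:8](=O)[C@@:2]1(C)[CH:7]=[CH:1][C:5](c2ccco2)=[CH:4]1>>C[C:8](=O)[C@H:4]1[C:2](C)=[CH:7][CH:1]=[C:5]1c1ccco1` and ask which bonds have to be made and broken: C8-C4 has to form, and C8-C2 has to break. As drawn, from left to right, this step is a [1,5]-sigmatropic shift of an acyl group around a cyclopentadiene ring. What is the reactant? It is a five-membered carbon ring of C2, C7, C1, C5 and C4, with double bonds between C7 and C1 and between C5 and C4. C2 is the saturated ring carbon. It is a stereocentre as drawn, and it bears a methyl group and an acetyl group, whose carbonyl carbon is C8. What sits on the other ring atoms? C7, C1 and C4 each bear a hydrogen, and C5 bears a furan ring, joined through the carbon next to the furan oxygen. Where does the acetyl group have to go? C2 and C4 are neighbours in the ring, so C8 leaves one ring atom for the next one along. The furan ring and the inside of the acetyl group take part in none of the bond changes. What happens to the ring's double bonds? C2-C7 rises to a double bond, and C5-C1 rises to a double bond. C4-C5 drops to a single bond, and C1-C7 drops to a single bond. So what is new in the product, `C[C:8](=O)[C@H:4]1[C:2](C)=[CH:7][CH:1]=[C:5]1c1ccco1`? C4 is now the saturated ring carbon and the stereocentre, bearing the acetyl group and its hydrogen, and C2 is now a double-bonded ring carbon bearing the methyl group. Electronic energies in the gas phase, barriers from the reactant at its lowest located minimum; both levels on geometries from B3LYP-D3(BJ)/def2-SVP. This step's barrier is 18.3 kcal/mol at B3LYP-D3(BJ)/def2-SVP and 21.6 kcal/mol at ωB97M-V/def2-TZVP: it moves by +3.3 kcal/mol. Its class, 60 steps computed alike, has a median of +2.2 kcal/mol for that change, with eight of ten from 0.0 kcal/mol to +3.2 kcal/mol: this step lies over the upper end of that span. In eight of ten or more of these steps the class's median, added to the barrier at B3LYP-D3(BJ)/def2-SVP, gave the barrier at ωB97M-V/def2-TZVP to within 2.2 kcal/mol: on a next step of the class computed alike allow for that much. This step's own sum, 20.5 kcal/mol, misses its barrier at ωB97M-V/def2-TZVP by 1.1 kcal/mol: within the allowance.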